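Which bonds change in the step `O=[C:9]1[O:6][CH2:1][CH:7]=[CH:5][C@H:8]1c1ccncc1>>O=[C:9]=[O:6].c1cc(/[CH:8]=[CH:5]\[CH:7]=[CH2:1])ccn1`, and how far does its computed barrier move between two kinds of calculation?

In `O=[C:9]1[O:6][CH2:1][CH:7]=[CH:5][C@H:8]1c1ccncc1`, C8 carries a pyridyl group, joined through the ring carbon para to the pyridine nitrogen, and one hydrogen; its other two neighbours are the carbonyl carbon C9 and the alkene carbon C5. C9 bears the exocyclic carbonyl oxygen and the ring oxygen O6, so the lactone group stands next to C8. O6 links to the methylene carbon C1, and C1 links to the alkene carbon C7, with one hydrogen on each of C5 and C7. C1, O6, C9, C8, C5 and C7 make up a six-membered ring.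

The step drawn here, read from left to right, is a retro-hetero-Diels-Alder loss of carbon dioxide from a 3,6-dihydro-2-pyranone to a diene.

Two ring bonds break: C8-C9 and C1-O6. These are the two bonds that tie the carbonyl carbon and the ring oxygen to the carbon chain, so C9 and its two oxygens leave as carbon dioxide, `O=[C:9]=[O:6]`. In that molecule O6-C9 rises to a double bond, and C9 now bears two doubly bound oxygens, O6 and the former carbonyl oxygen. The four remaining carbons form an open chain, the diene `[CH2:1]=[CH:7]/[CH:5]=[CH:8]\c1ccncc1`. C8-C5 rises to a double bond and C7-C1 rises to a double bond, and C5-C7, the double bond of the ring, drops to a single bond. C8 now bears the pyridyl group and one hydrogen, and it is no longer a stereocentre; C1 is a methylene end with two hydrogens. The pyridine ring keeps all of its bonds as drawn.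

Both barriers are electronic energies in the gas phase, counted from the reactant at its lowest located minimum, on geometries from B3LYP-D3(BJ)/def2-SVP. Between B3LYP/def2-SVP and B3LYP-D3(BJ)/def2-SVP this step's barrier moves by -1.4 kcal/mol: from 42.5 kcal/mol to 41.1 kcal/mol. Of its class 476 steps are computed alike: for them that move has a median of -1.0 kcal/mol, and eight of ten lie between -1.7 kcal/mol and -0.1 kcal/mol: this step lies inside that span. Add the class's median to a barrier at B3LYP/def2-SVP: in eight of ten or more of these steps the sum lay within 0.9 kcal/mol of the barrier at B3LYP-D3(BJ)/def2-SVP; on a next step of the class allow for as much. For this step too the sum came within the allowance: 41.5 kcal/mol, 0.4 kcal/mol from its barrier at B3LYP-D3(BJ)/def2-SVP.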